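What happens to the bonds in the step `CCC[C@:2]1(C)[CH2:1][O:6][C:3]1=O>>CCC[C:2](C)=[C:3]=O.[CH2:1]=[O:6]`, and how does this step stand within its class?

As drawn, from left to right, this step is a [2+2] cycloreversion of a beta-lactone to a ketene and a carbonyl compound.

C2-C1 and O6-C3 have to break, and no bond forms between atoms that were unbonded in the reactant. C2-C3 rises to a double bond, and C1-O6 rises to a double bond. On the left stands a four-membered lactone with one stereocentre. C2 is that stereocentre: it bears a methyl group and a propyl group and is joined to C1 and C3 in the ring. C1 is a methylene carbon between C2 and O6. C3 is the lactone's carbonyl carbon, bonded to O6 and carrying the exocyclic oxygen. On the right stand two molecules. The first is the ketene, in which C2 carries the methyl and propyl groups and C3 is the central carbon, doubly bonded to C2 and to the exocyclic oxygen. The second is formaldehyde, built from the methylene carbon C1 and O6.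

One set of geometries, optimised at B3LYP-D3(BJ)/def2-SVP, serves both levels; by reaction energy is meant the difference between the separate, relaxed molecules of the two sides; electronic energies in the gas phase are used throughout. From B3LYP-D3(BJ)/def2-SVP to B3LYP-D3(BJ)/def2-TZVP this step's reaction energy goes from 38.7 kcal/mol to 33.0 kcal/mol: the reaction energy shifts by -5.7 kcal/mol. For this class (167 counted steps), the same change of level shifts the reaction energy by -5.9 kcal/mol in the median, by -7.3 kcal/mol to -5.4 kcal/mol in eight of ten; this step, one of those counted, lies inside that span. On a further step of the class, the reaction energy at B3LYP-D3(BJ)/def2-TZVP is estimated as the one at B3LYP-D3(BJ)/def2-SVP less 5.9 kcal/mol, allowing 1.4 kcal/mol, as far as that span reaches from the median; what the margin covers is the shift's spread among the counted steps, not the error of either level. For this step the rule yields 38.7 kcal/mol less 5.9 kcal/mol, that is 32.8 kcal/mol, against 33.0 kcal/mol at B3LYP-D3(BJ)/def2-TZVP; the two values lie 0.2 kcal/mol apart, inside the margin. With the geometries unchanged, a better level, ωB97M-V/def2-TZVP, gives this step a reaction energy of +40.2 kcal/mol.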